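`[H]/N=C(/C)[CH-:4]/[NH+:6]=[N:3]/[H].[CH4:1]>>[H]/N=C(/C)[CH2:4][NH:6][NH:3][CH3:1]` is the first reaction, and `[NH:13]=[CH2:12].C=[C:9](C(=O)O)[CH:11]=O>>C=[C:9](C(=O)O)[CH2:12][NH:13][CH:11]=O` is the second reaction. When methane adds across the charged carbon-nitrogen-nitrogen chain of an imine-bearing partner, and when methanimine inserts into a carbon-carbon bond of an acrylic acid that carries a formyl group, which of the two reactions has the higher barrier in free energy, and how does that gap stand against the one in electronic energy?

In the first reaction, methane, `[CH4:1]`, meets a short open chain, `[H]/N=C(/C)[CH-:4]/[NH+:6]=[N:3]/[H]`. Read from one end, that chain begins with an imine group whose nitrogen bears a hydrogen and whose carbon bears a methyl group. The imine carbon is joined to C4, a carbon with one hydrogen and a formal negative charge. C4 is joined to N6, a nitrogen with one hydrogen and a formal positive charge. N6 is joined by a double bond to N3, the end of the chain, which bears one hydrogen. The two formal charges stand on neighbouring atoms and cancel. Methane brings no functional group of its own, and its part in the drawing is the carbon C1 and the hydrogen H1. C1-H1 breaks in this step. C4-H1 forms, and C1-N3 forms in the same step. N6-N3 drops to a single bond. The hydrogen H1 ends on C4, and the methyl carbon C1 ends on N3. The reacting atoms C4, H1, C1, N3 and N6 form a ring of five atoms at the transition state. The product, `[H]/N=C(/C)[CH2:4][NH:6][NH:3][CH3:1]`, carries no formal charge. Its C4 has two hydrogens, and N6 and N3 make up a hydrazine unit with a methyl group on N3. The imine group at the far end of the chain stands unchanged in the drawing. The backbone of the chain stays connected throughout, and the carbon of methane is added at its end.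

In the second reaction, methanimine, `[NH:13]=[CH2:12]`, meets an acrylic acid with a formyl group, `C=[C:9](C(=O)O)[CH:11]=O`. Methanimine consists of the methylene carbon C12, double-bonded to N13, which bears one hydrogen. The acid has C9 at its centre. C9 bears a double bond to a terminal methylene group, a carboxylic acid group and the formyl carbon C11. Neither side of this reaction carries a formal charge. C9-C11 breaks in this step. C12-C9 forms, and N13-C11 forms in the same step. C12-N13 drops to a single bond. The formyl carbon C11 passes from C9 to N13, and C12 takes its place on C9. The reacting atoms C9, C11, N13 and C12 form a ring of four atoms at the transition state. The product, `C=[C:9](C(=O)O)[CH2:12][NH:13][CH:11]=O`, keeps the terminal methylene group and the carboxylic acid group on C9. Its new feature is a formamide group, in which N13 is joined to C11, to C12 and to one hydrogen. The four reacting atoms now run in a row: C9, C12, N13, C11.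

The two drawings share several features. In each, two bonds form and one bond breaks, and a double bond to nitrogen drops to a single bond. In each, a carbon ends on a nitrogen that carried a double bond at the start. The drawings also part in many respects. The first reaction breaks a carbon-hydrogen bond of methane, and the second reaction breaks a carbon-carbon bond of the acid. The first reaction starts from a chain with formal charges, and the second reaction has none. The first reaction ends with an imine and a hydrazine unit in its product, and the second reaction ends with a carboxylic acid and a formamide group in its product.

Set side by side, one or more of the bonds that form or break in the first reaction end at a hydrogen atom, in the second reaction none does; both start from two molecules and end as one; the two are paired because their electronic barriers lie within 5.0 kcal/mol, their heavy atoms within three, they share no molecule and are not of one class.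

All barriers here stand at ωB97M-V/def2-TZVP on geometries from B3LYP-D3(BJ)/def2-SVP in the gas phase; each barrier is counted from the separated molecules. A frequency calculation at B3LYP-D3(BJ)/def2-SVP gives the zero-point and thermal terms; the temperature is 298.15 K. From electronic energy to free energy, the first reaction's barrier in kcal/mol reads 54.2 (electronic energy), 53.8 (zero-point energy added), 52.7 (enthalpy), 62.7 (free energy, harmonic, 1 atm), 61.2 (free energy, low modes after Grimme, 1 M). From electronic energy to free energy, the second reaction's barrier in kcal/mol reads 54.8 (electronic energy), 56.0 (zero-point energy added), 55.0 (enthalpy), 67.8 (free energy, harmonic, 1 atm), 66.1 (free energy, low modes after Grimme, 1 M). Moving the standard state from 1 atm to 1 M lowers both free-energy barriers by 1.9 kcal/mol at 298.15 K (RT ln 24.46): in each reaction two molecules become one saddle point. What is left of the last step once the standard state is set aside, about +0.3 in the first reaction and about +0.2 kcal/mol in the second, is the low modes' treatment after Grimme.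

The two barriers, within 1.0 kcal/mol of each other in electronic energy, lie 4.9 kcal/mol apart in free energy (low modes after Grimme, 1 M), the second reaction's the higher. Zero-point energy gives -1.6, the step to enthalpy -0.1, the step to free energy -2.8 and the last step +0.2 kcal/mol to the first reaction's barrier less the second's: in sum -4.3 kcal/mol, from -0.6 kcal/mol in electronic energy to -4.9 kcal/mol in free energy (low modes after Grimme, 1 M); a plus raises the first reaction's barrier against the second's. Of the four steps the step to free energy moves the gap most; that step leads in 42 of every 100 pairs of this kind (a hydrogen at the changing bonds in one reaction alone; both from two molecules to one) chosen as this one is, computed alike, in which one step leads at all. Going from enthalpy to free energy (harmonic, 1 atm) moves the second reaction's barrier by +12.8 and the first reaction's by +10.0 kcal/mol: the second reaction's step is the higher by 2.8 kcal/mol. Of the first reaction's step of +10.0 kcal/mol from enthalpy to free energy (harmonic, 1 atm), translation gives +10.0, rotation +2.6, the vibrations -2.6 kcal/mol. The second reaction: translation +10.5, rotation +4.9, vibrations -2.6 kcal/mol: together the step of +12.8 kcal/mol from enthalpy to free energy (harmonic, 1 atm). The gap between the two steps comes from the motion of whole molecules (translation and rotation): 2.8 kcal/mol; in the vibrations the two steps differ by no more than 0.5 kcal/mol; the larger of the two differences comes from the motion of whole molecules in 82 of 100 pairs of this kind in which this step leads. In this pair, as in 67 of 100 of its kind, the lower zero-point step is that of the reaction with a hydrogen among the atoms whose bonds form or break; here every pair of the kind is counted, whichever step leads, and only the two zero-point steps are compared.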